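`C[C:6]([CH:9]=[CH2:8])=[CH2:7].O=C1C=CC(=O)[CH:3]=[C:2]1Cl`

Six atoms form the ring in which the bonds change: C6, C7, C8 and C9 of the diene `[CH2:8]=[CH:9][C:6](=[CH2:7])C`, and C2 and C3 of the quinone `O=C1C=CC(=O)[C:2](Cl)=[CH:3]1`. C2 carries the chlorine atom, C6 the methyl group. C8-C3 forms and C7-C2 forms, which closes a new six-membered carbocycle fused to the quinone ring in `C[C:6]1=[CH:9][CH2:8][C@@H:3]2C(=O)C=CC(=O)[C@:2]2(Cl)[CH2:7]1`. C9-C6 rises to a double bond. C8-C9 drops to a single bond, C6-C7 drops to a single bond, and C3-C2 drops to a single bond. The transition state is exo.

How high is the saddle point, and against which zero, and in which kind of energy? One convention has to come before any figure: what follows is electronic energy at ωB97M-V/def2-TZVP on geometries from B3LYP-D3(BJ)/def2-SVP in the gas phase wherever nothing else is named, with each barrier counted from the separated molecules. For this cycloaddition the calculation gives a barrier in electronic energy above the separated molecules at ωB97M-V/def2-TZVP//B3LYP-D3(BJ)/def2-SVP in the gas phase that comes to 17.2 kcal/mol.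

The kind of energy is varied next, with the zero kept fixed. With the vibrational ground state included, the saddle point shows a barrier in electronic energy with zero-point energy above the separated molecules at ωB97M-V/def2-TZVP//B3LYP-D3(BJ)/def2-SVP in the gas phase that comes to 18.3 kcal/mol. The thermal terms then lead to a barrier in enthalpy above the separated molecules at ωB97M-V/def2-TZVP//B3LYP-D3(BJ)/def2-SVP in the gas phase that comes to 17.9 kcal/mol. What does the step to free energy do for two molecules that become one? The computed answer is a barrier in free energy (harmonic, 1 atm) above the separated molecules at ωB97M-V/def2-TZVP//B3LYP-D3(BJ)/def2-SVP in the gas phase that comes to 29.8 kcal/mol. On the geometry level itself, going from electronic energy to free energy (harmonic, 1 atm) at B3LYP-D3(BJ)/def2-SVP in the gas phase raises the barrier, counted from the separated molecules, by 12.5 kcal/mol. Treating the softest vibrations differently yields a barrier in free energy (low modes after Grimme, 1 atm) above the separated molecules at ωB97M-V/def2-TZVP//B3LYP-D3(BJ)/def2-SVP in the gas phase that comes to 31.4 kcal/mol. The standard state of a free energy is the reference concentration or pressure assigned to every species, and for dissolved species it is conventionally one mole per litre. With that reference the harmonic treatment has a barrier in free energy (harmonic, 1 M) above the separated molecules at ωB97M-V/def2-TZVP//B3LYP-D3(BJ)/def2-SVP in the gas phase that comes to 27.9 kcal/mol, and the treatment after Grimme has a barrier in free energy (low modes after Grimme, 1 M) above the separated molecules at ωB97M-V/def2-TZVP//B3LYP-D3(BJ)/def2-SVP in the gas phase that comes to 29.5 kcal/mol.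

The starting point of the count is the remaining choice. What does the same saddle point show once the two molecules have already met? The optimised structures yield a barrier in electronic energy above the complex of the two partners at ωB97M-V/def2-TZVP//B3LYP-D3(BJ)/def2-SVP in the gas phase that comes to 21.1 kcal/mol. Beside it stands a barrier in free energy (harmonic, 1 atm) above the complex of the two partners at ωB97M-V/def2-TZVP//B3LYP-D3(BJ)/def2-SVP in the gas phase that comes to 21.7 kcal/mol. How far apart do the two zeros lie? On the level of the geometries, counted from the complex of the two partners the barrier in electronic energy at B3LYP-D3(BJ)/def2-SVP in the gas phase is 6.9 kcal/mol higher than counted from the separated molecules. The depth of the complex is no sharp number here: in a double-zeta basis close partners borrow each other's basis functions, and that lowers both the complex and the transition state by a few kcal/mol against the separated molecules.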